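Notes for later, on a single hydrogen shift. The bonds to make and break are all in `FC(F)(F)c1cccc([CH2:3][C:6]Cl)c1>>FC(F)(F)c1cccc(/[CH:3]=[CH:6]/Cl)c1`. H3-C6 forms, H3-C3 breaks, and C3-C6 rises to a double bond. Read the reactant carefully: in `FC(F)(F)c1cccc([CH2:3][C:6]Cl)c1`, C6 has just two bonds as drawn, one to C3 and one to chlorine, and it carries no hydrogen. C3 carries the aryl ring and two hydrogens, and H3 is one of those two. The ring, with its trifluoromethyl group in the meta position, appears nowhere in the list of changing bonds. Once H3 has moved across, each of the two alkene carbons has one hydrogen: C3 keeps the other one and the ring, while C6 keeps the chlorine and gains H3.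

That leaves a fork. The same reactant has a second path, drawn as `FC(F)(F)c1cccc([CH2:3][C:6][Cl:4])c1>>FC(F)(F)c1cccc(/[CH:3]=[CH:6]\[Cl:4])c1`. The same hydrogen travels between the same two carbons, and the paths go by the names of their alkenes. In the E-alkene `FC(F)(F)c1cccc(/C=C/Cl)c1`, the ring and the chlorine stand on opposite sides of the double bond. In the Z-alkene `FC(F)(F)c1cccc(/C=C\Cl)c1`, they stand on the same side.

Three questions to keep open. Where does H3 stand between C3 and C6 at each transition state? How high is each barrier above the shared reactant? Do the two products differ in reaction energy?

A note on notation for the geometry part: bond orders are Wiberg bond orders in the IAO basis, at B3LYP-D3(BJ)/def2-SVP.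

Start with the E-alkene path, where the optimised saddle point has lengths of 1.34 Å for H3-C6 and 1.29 Å for H3-C3 at the E-alkene transition state. Setting the two distances against each other, H3-C3 at the E-alkene transition state, 1.29 Å, is shorter than H3-C6, 1.34 Å. Now the Z-alkene path, where the calculation locates a saddle point with lengths of 1.38 Å for H3-C6 and 1.28 Å for H3-C3 at the Z-alkene transition state. The same pairing of distances there: H3-C3 at the Z-alkene transition state, 1.28 Å, is shorter than H3-C6, 1.38 Å. As for where these saddle points sit along the way from reactant to alkene, the transition state is central in both paths.

On to the heights, and the convention has to be fixed at this point. Unless something else is named, an energy here is an electronic energy at ωB97M-V/def2-TZVP on geometries from B3LYP-D3(BJ)/def2-SVP in the gas phase, and a barrier is counted from the reactant at its lowest located minimum. With both paths starting from the one reactant, the two barriers can be read straight against each other: from the E-alkene path to the Z-alkene path the barrier in electronic energy above the reactant at its lowest located minimum at ωB97M-V/def2-TZVP//B3LYP-D3(BJ)/def2-SVP in the gas phase goes up by 2.7 kcal/mol, from 8.5 kcal/mol to 11.2 kcal/mol. The verdict on that gap is short: the E-alkene path is favoured over the Z-alkene path, of the paths computed.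

What about the two products, measured against the reactant? The reaction energy in electronic energy between the separate, relaxed molecules of the two sides at ωB97M-V/def2-TZVP//B3LYP-D3(BJ)/def2-SVP in the gas phase on the E-alkene path, -59.9 kcal/mol, and that on the Z-alkene path, -59.1 kcal/mol, are about the same.

Next, the saddle points side by side, one distance at a time, beginning with the new bond to H3. H3-C6 at the E-alkene transition state, 1.34 Å, is shorter than that bond at the Z-alkene transition state, 1.38 Å. For the remaining geometry and bond-order measures, the two paths are about the same in the H3-C3 distance, the mean share of their change in bond order that the two forming and breaking bonds have made and the synchronicity, all at the transition state.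

Another pair of barriers remains, from the method behind the geometries. The barrier in electronic energy above the reactant at its lowest located minimum at B3LYP-D3(BJ)/def2-SVP in the gas phase on the Z-alkene path, 10.2 kcal/mol, is higher than that on the E-alkene path, 8.9 kcal/mol.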